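I start from the drawing: `FC(F)[C:5]#[N+:8][S-:9].C1CC[C:3](=[O:7])C1>>FC(F)[C:5]1=[N:8][S:9][C:3]2(CCCC2)[O:7]1`.

On the left stand two molecules. In the first, C5 carries a difluoromethyl group and a triple bond to N8. N8 bears the positive charge. S9 sits at the end of the chain and bears the negative one. In the second, C3 is a carbonyl carbon, double-bonded to O7, with a ring methylene group on each side. That ketone ring has five members, all of them carbon.

Now the right side. C5-O7 forms. S9-C3 forms. That makes two new bonds, and each end of the chain has found an atom of the carbonyl group. O7-C3 drops to a single bond. C5-N8 is drawn triple on the left and double on the right. The difluoromethyl group stays on C5. The product holds a new five-membered ring, and that ring shares one carbon with the old one.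

The step drawn here, read from left to right, is a 1,3-dipolar cycloaddition of a nitrile sulfide to a carbonyl group.

What do I want to know? How high is the barrier? From which zero do I count it? How far does the number move when the level changes?

I fix the convention now. Unless something else is named, an energy here is an electronic energy at ωB97M-V/def2-TZVP on geometries from B3LYP-D3(BJ)/def2-SVP in the gas phase, and a barrier is counted from the separated molecules. The climb to the saddle point comes out as a 6.4 kcal/mol barrier in electronic energy above the separated molecules at ωB97M-V/def2-TZVP//B3LYP-D3(BJ)/def2-SVP in the gas phase.

Next, the zero. Two partners can also meet and settle into a complex, and that minimum is a starting point of its own. Measured this way, the same saddle point carries a 15.7 kcal/mol barrier in electronic energy above the complex of the two partners at ωB97M-V/def2-TZVP//B3LYP-D3(BJ)/def2-SVP in the gas phase. I also want the gap between the two zeros where the geometries were made. Counted from the complex of the two partners the barrier in electronic energy at B3LYP-D3(BJ)/def2-SVP in the gas phase is 12.5 kcal/mol higher than counted from the separated molecules. Keep basis-set superposition in mind: with a double-zeta basis, partners that sit close use each other's basis functions, so the complex and the saddle point both come out a few kcal/mol too low relative to the separated molecules.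

That caution belongs to the gap between the zeros. I turn to my last open point on the barrier. What does this one saddle point cost across the methods and basis sets? With the saddle point and the minima on both sides kept as optimised at B3LYP-D3(BJ)/def2-SVP, the barrier in electronic energy above the separated molecules in the gas phase comes to 3.5 kcal/mol at B3LYP-D3(BJ)/def2-SVP, 8.5 kcal/mol at M06-2X/def2-TZVP, 2.8 kcal/mol at PBE0-D3(BJ)/def2-SVP, 5.9 kcal/mol at PBE0-D3(BJ)/def2-TZVP and 6.4 kcal/mol at ωB97M-V/def2-TZVP.

I take the shifts one at a time. First, in electronic energy in the gas phase, the change from B3LYP-D3(BJ)/def2-SVP to M06-2X/def2-TZVP//B3LYP-D3(BJ)/def2-SVP raises the barrier, counted from the separated molecules, by 5.0 kcal/mol. Next, in electronic energy in the gas phase, the change from B3LYP-D3(BJ)/def2-SVP to PBE0-D3(BJ)/def2-SVP//B3LYP-D3(BJ)/def2-SVP moves the barrier, counted from the separated molecules, by 0.7 kcal/mol, which counts as about the same. Then, in electronic energy in the gas phase, the change from B3LYP-D3(BJ)/def2-SVP to PBE0-D3(BJ)/def2-TZVP//B3LYP-D3(BJ)/def2-SVP raises the barrier, counted from the separated molecules, by 2.4 kcal/mol.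

Where does the step lead? The path shows a -20.6 kcal/mol reaction energy in electronic energy between the minima at the two ends of the path at B3LYP-D3(BJ)/def2-SVP in the gas phase. The path also shows a -31.9 kcal/mol reaction energy in electronic energy between the minima at the two ends of the path at ωB97M-V/def2-TZVP//B3LYP-D3(BJ)/def2-SVP in the gas phase.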